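Which bonds have to be made and which broken is read from the reaction as drawn, `CC[N:4]=[N+:2]=[N-:9].C[C:3]#[C:5]c1ccccn1>>CC[n:4]1[n:2][n:9][c:3](C)[c:5]1-c1ccccn1`. As drawn, from left to right, this step is a 1,3-dipolar cycloaddition of an azide to an alkyne. The left side holds two molecules. Ethyl azide is a chain of three nitrogens: N4 carries the ethyl group and is doubly bonded to N2, which bears a formal positive charge, and N2 is doubly bonded to the terminal N9, which bears a formal negative charge. Its partner has a carbon-carbon triple bond between C3 and C5; C3 carries a methyl group, and C5 is joined to a pyridine ring at the ring carbon next to the ring nitrogen. The right side holds one molecule, a triazole, with a ring of five atoms in the sequence N4, N2, N9, C3, C5 and with no formal charges. Two bonds form, N4-C5 and N9-C3, and no pair of bonded atoms is parted: N4-N2, N2-N9 and C5-C3 remain as ring bonds, now drawn aromatic and no longer double, double and triple. N4-C5 joins the atom bearing the ethyl group to the atom bearing the pyridine ring, and N9-C3 joins the terminal nitrogen to the atom bearing the methyl group. Each reaction energy is taken between the separate, relaxed molecules of the two sides; electronic energies in the gas phase are used throughout; both levels are run on one set of geometries, from B3LYP-D3(BJ)/def2-SVP. At B3LYP-D3(BJ)/def2-SVP this step's reaction energy is -77.0 kcal/mol; at B3LYP-D3(BJ)/def2-TZVP it is -68.0 kcal/mol, a shift of +9.0 kcal/mol. Over 427 counted steps of this class, the shift has its median at +8.2 kcal/mol; +7.1 kcal/mol to +9.3 kcal/mol holds eight of ten; this step, one of those counted, lies inside that span. On a further step of the class, the reaction energy at B3LYP-D3(BJ)/def2-TZVP is estimated as the one at B3LYP-D3(BJ)/def2-SVP plus 8.2 kcal/mol, with a margin of 1.1 kcal/mol, as far as that span reaches from the median; that margin is on the change of level alone. Worked on this step, -77.0 kcal/mol plus 8.2 kcal/mol makes -68.8 kcal/mol, where B3LYP-D3(BJ)/def2-TZVP gives -68.0 kcal/mol; the two values lie 0.8 kcal/mol apart, inside the margin.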